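`C=C[N:7]=[N+:6]=[N-:9].C[C:8](C)=[CH:4]C1CCC1`

Let us stay with the board for a while before any energy appears. On the left we have a chain of three nitrogens: N7 carries a vinyl group, N6 stands in the middle, and N9 sits at the open end. Its partner is an alkene whose two carbons differ in what they carry: C8 bears two methyl groups, and C4 bears one hydrogen and a four-membered carbon ring. The step as drawn is `C=C[N:7]=[N+:6]=[N-:9].C[C:8](C)=[CH:4]C1CCC1>>C=C[N:7]1[N:6]=[N:9][C@@H:4](C2CCC2)[C:8]1(C)C`. As drawn, from left to right, this step is a 1,3-dipolar cycloaddition of an azide to an alkene. Two bonds form, N7-C8 and N9-C4. N7-N6 drops to a single bond, and C8-C4 drops to a single bond. At the saddle point the reacting atoms form a ring of five atoms.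

We take that saddle point and the minima on both sides as optimised at B3LYP-D3(BJ)/def2-SVP, and every other level here is a single point on those geometries. What can we ask of them? How high does the saddle point stand above the two molecules? How much energy does the step release? And how far do these numbers differ from one level to another?

Let us fix our terms: here the level is B3LYP-D3(BJ)/def2-SVP in the gas phase, energies are told in electronic energy and a barrier is measured from the separated molecules, save where something else is named. For this step the calculation gives a barrier of 13.0 kcal/mol above the separated molecules, in electronic energy at B3LYP-D3(BJ)/def2-SVP in the gas phase. Across the whole step we write down a reaction energy of -29.2 kcal/mol between the separate, relaxed molecules of the two sides, in electronic energy at B3LYP-D3(BJ)/def2-SVP in the gas phase.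

Now take B3LYP-D3(BJ)/6-31G(d), which shares its functional with the geometry's own level and has another basis set. Its single points yield a barrier of 12.2 kcal/mol above the separated molecules, in electronic energy at B3LYP-D3(BJ)/6-31G(d)//B3LYP-D3(BJ)/def2-SVP in the gas phase. For the step as a whole they yield a reaction energy of -29.9 kcal/mol between the separate, relaxed molecules of the two sides, in electronic energy at B3LYP-D3(BJ)/6-31G(d)//B3LYP-D3(BJ)/def2-SVP in the gas phase. From B3LYP-D3(BJ)/def2-SVP to B3LYP-D3(BJ)/6-31G(d)//B3LYP-D3(BJ)/def2-SVP the barrier, counted from the separated molecules, moves by 0.8 kcal/mol: the two values count as about the same; both barriers are in electronic energy in the gas phase.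

The next pair of levels opens with M06-2X/6-31G(d), whose basis set we have met a moment ago. On the board goes a barrier of 17.6 kcal/mol above the separated molecules, in electronic energy at M06-2X/6-31G(d)//B3LYP-D3(BJ)/def2-SVP in the gas phase. Beside it we note a reaction energy of -36.6 kcal/mol between the separate, relaxed molecules of the two sides, in electronic energy at M06-2X/6-31G(d)//B3LYP-D3(BJ)/def2-SVP in the gas phase. From B3LYP-D3(BJ)/def2-SVP to M06-2X/6-31G(d)//B3LYP-D3(BJ)/def2-SVP the barrier, counted from the separated molecules, rises by 4.6 kcal/mol; both barriers are in electronic energy in the gas phase.

What about M06-2X/6-311+G(d,p), the partner of that level with another basis set? The calculation arrives at a barrier of 18.8 kcal/mol above the separated molecules, in electronic energy at M06-2X/6-311+G(d,p)//B3LYP-D3(BJ)/def2-SVP in the gas phase. The two sides of the step stand at a reaction energy of -33.7 kcal/mol between the separate, relaxed molecules of the two sides, in electronic energy at M06-2X/6-311+G(d,p)//B3LYP-D3(BJ)/def2-SVP in the gas phase. From B3LYP-D3(BJ)/def2-SVP to M06-2X/6-311+G(d,p)//B3LYP-D3(BJ)/def2-SVP the barrier, counted from the separated molecules, rises by 5.8 kcal/mol; both barriers are in electronic energy in the gas phase.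

Then comes ωB97X-D/def2-SVP, which uses the basis set of the geometry's own level. Here we read a barrier of 17.4 kcal/mol above the separated molecules, in electronic energy at ωB97X-D/def2-SVP//B3LYP-D3(BJ)/def2-SVP in the gas phase. For the whole step we have a reaction energy of -36.8 kcal/mol between the separate, relaxed molecules of the two sides, in electronic energy at ωB97X-D/def2-SVP//B3LYP-D3(BJ)/def2-SVP in the gas phase. From B3LYP-D3(BJ)/def2-SVP to ωB97X-D/def2-SVP//B3LYP-D3(BJ)/def2-SVP the barrier, counted from the separated molecules, rises by 4.4 kcal/mol; both barriers are in electronic energy in the gas phase.

The final entry on our board is ωB97M-V/def2-TZVP. Its single points come out at a barrier of 20.0 kcal/mol above the separated molecules, in electronic energy at ωB97M-V/def2-TZVP//B3LYP-D3(BJ)/def2-SVP in the gas phase. Between the two sides they give a reaction energy of -32.6 kcal/mol between the separate, relaxed molecules of the two sides, in electronic energy at ωB97M-V/def2-TZVP//B3LYP-D3(BJ)/def2-SVP in the gas phase. From B3LYP-D3(BJ)/def2-SVP to ωB97M-V/def2-TZVP//B3LYP-D3(BJ)/def2-SVP the barrier, counted from the separated molecules, rises by 7.0 kcal/mol; both barriers are in electronic energy in the gas phase.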